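Seeing `CC(C)(c1c(F)c(F)c(F)c(F)c1F)[C:7]#[CH:8].C[S:6][OH:1]>>CC(C)(c1c(F)c(F)c(F)c(F)c1F)/[CH:7]=[CH:8]/[S@:6](C)=[O:1]`, the forecaster pictured the hydrogen and the sulfur reaching the alkyne in one cyclic motion. As drawn, from left to right, this step is a syn addition of a sulfenic acid to an alkyne over five centres, giving the vinyl sulfoxide. Partner A is `[CH:8]#[C:7]C(C)(C)c1c(F)c(F)c(F)c(F)c1F`, which bears C7 and C8, and partner B is `C[S:6][OH:1]`, which bears O1, H1 and S6.

C7 and C8 are joined by the triple bond of partner A, and C8 is the terminal carbon with its single hydrogen. C7 is bonded to a quaternary carbon that bears two methyl groups and a pentafluorophenyl ring. In partner B, S6 carries a methyl group and O1, and O1 carries H1. In the product, S6 is bonded to C8 and to O1, and the former H1 stands on C7. C7-H1 forms, C8-S6 forms and O1-H1 breaks.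

The forecaster judged this step easy because the sulfur lone pair should engage the alkyne while the acidic hydroxyl proton should arrive in the same motion. It also reasoned that sulfur-carbon bond formation would be strongly exothermic. The forecaster argued that the group on C7 would leave the approach to C8 unblocked, and that the electron-poor ring would make C7 a slightly better acceptor of the proton. The forecaster concluded with a single figure for the barrier.

The forecaster expected C8-S6 to be advanced but still long at the transition state, since a sulfur-carbon bond should be long in the product and should form over a shallow approach. The forecaster expected O1-H1 to be only modestly stretched, since proton transfer should lag slightly behind sulfur attack. The forecaster concluded that the transition state would stand in the middle of the path, neither reactant-like nor product-like.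

What follows is electronic energy at ωB97X-D/def2-SVP on geometries from B3LYP-D3(BJ)/def2-SVP in the gas phase wherever nothing else is named, with each barrier counted from the complex of the two partners. The frontier orbitals of the two partners open the calculated account, which places the HOMO of partner B at -6.1 eV at B3LYP-D3(BJ)/def2-SVP and the LUMO of partner A at -1.1 eV at B3LYP-D3(BJ)/def2-SVP. The gap from the HOMO of partner B to the LUMO of partner A at B3LYP-D3(BJ)/def2-SVP, 5.0 eV, is smaller than the gap from the HOMO of partner A to the LUMO of partner B at B3LYP-D3(BJ)/def2-SVP, 7.1 eV.

The cost of the approach to each partner comes next. The electronic distortion energy of partner A at B3LYP-D3(BJ)/def2-SVP in the gas phase, 18.1 kcal/mol, and that of partner B, 18.2 kcal/mol, are about the same. Against that distortion stands an electronic interaction energy of -29.8 kcal/mol between the two distorted partners at the transition state at B3LYP-D3(BJ)/def2-SVP in the gas phase.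

Now the height of the step itself. Keeping the structures of the saddle point and of the minima on both sides as B3LYP-D3(BJ)/def2-SVP gave them, the barrier in electronic energy above the complex of the two partners in the gas phase is 19.3 kcal/mol at B3LYP-D3(BJ)/def2-SVP, 19.4 kcal/mol at B3LYP-D3(BJ)/6-31G(d), 25.3 kcal/mol at M06-2X/6-311+G(d,p), 22.2 kcal/mol at M06-2X/def2-TZVP and 22.1 kcal/mol at ωB97X-D/def2-SVP. The blind forecast of 17.0 kcal/mol for the barrier in electronic energy above the complex of the two partners at ωB97X-D/def2-SVP//B3LYP-D3(BJ)/def2-SVP in the gas phase lies 5.1 kcal/mol under the calculated value. Across the whole step the calculation has a reaction energy in electronic energy between the minima at the two ends of the path at ωB97X-D/def2-SVP//B3LYP-D3(BJ)/def2-SVP in the gas phase that comes to -16.1 kcal/mol.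

Two continuum calculations address the surrounding medium. Going from the gas phase to the SMD (solvation model based on density) continuum model of toluene at B3LYP-D3(BJ)/def2-SVP, in electronic energy, raises the barrier, counted from the separated molecules, by 1.5 kcal/mol. Going from the gas phase to the SMD (solvation model based on density) continuum model of acetonitrile at B3LYP-D3(BJ)/def2-SVP, in electronic energy, raises the barrier, counted from the separated molecules, by 3.0 kcal/mol.

The geometry begins with the hydroxyl bond. The path opens with O1-H1 measuring 0.98 Å at the reactant end of the path, and the optimised structure of the transition state has O1-H1 measuring 1.15 Å at the transition state. The forecast of 1.15 Å for O1-H1 is exactly the calculated value and counts as a hit.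

The sulfur-carbon bond is the next length. The product end has C8-S6 measuring 1.81 Å at the product end of the path, and the transition state has C8-S6 measuring 2.34 Å at the transition state. The forecast of 2.40 Å for C8-S6 is 0.06 Å longer than the calculated value and counts as a hit. For the carbon-hydrogen bond, the transition state shows C7-H1 measuring 1.45 Å, and the product end shows C7-H1 measuring 1.10 Å at the product end of the path.

The electronic structure of the transition state remains. Bond orders are Wiberg bond orders in the IAO basis and charges are IAO charges, at B3LYP-D3(BJ)/def2-SVP. The computed structure has C7-H1 with a bond order of 0.34 at the transition state, C8-S6 with a bond order of 0.41 and O1-H1 with a bond order of 0.53. The drawn triple bond appears as C7-C8 with a bond order of 2.35.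

How far has each bond come? C7-H1 has made 36% of its change in bond order, O1-H1 has made 37% of its change in bond order, and C8-S6 has made 47% of its change in bond order. O1-H1 and C7-H1 are about equally far along at the transition state, and along the path O1-H1 and C7-H1 change together. The path has a single stage, and on average the three forming and breaking bonds stand at 40% of their change in bond order at the transition state. The blind forecast that the transition state would be central holds: the transition state is central. Oxidised sulfur needs a larger basis than def2-SVP. ωB97X-D/def2-SVP puts this step's reaction energy too high: on the same geometries ωB97M-V/def2-TZVP gives -23.9 kcal/mol.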